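Both paths start from the same two molecules, `C/[N+:8]([CH2-:2])=[CH:9]/c1ccc(F)cc1` and `C[C:5]#[CH:4]`. In the molecule with the fluorophenyl ring, N8 carries a methyl group and the positive charge, and it stands between two carbons: C2, a methylene end with the negative charge, and C9, which bears a hydrogen and the fluorophenyl ring. N8 is drawn double-bonded to C9. In the alkyne, C4 and C5 share a triple bond; C4 bears a hydrogen and C5 bears the methyl group. Each end of the three-atom unit C2, N8, C9 must bond to a carbon of the triple bond, and a five-membered ring closes around N8. What differs between the paths is the pairing of the carbons.

The substituted carbon at substituted carbon path, `C/[N+:8]([CH2-:2])=[CH:9]/c1ccc(F)cc1.C[C:5]#[CH:4]>>C[N:8]1[CH2:2][CH:4]=[C:5](C)[C@@H:9]1c1ccc(F)cc1`, joins C9 to C5 and C2 to C4: C9-C5 forms and C2-C4 forms in the same step. The substituted carbon at unsubstituted carbon path, `C/[N+:8]([CH2-:2])=[CH:9]/c1ccc(F)cc1.C[C:5]#[CH:4]>>C[N:8]1[CH2:2][C:5](C)=[CH:4][C@@H:9]1c1ccc(F)cc1`, swaps the partners: C9-C4 forms and C2-C5 forms. In both products, C9-N8 drops to a single bond, and the carbons C4 and C5 are drawn with a double bond between them. The two products are isomers: the methyl-bearing carbon C5 adjoins C9 in one ring and C2 in the other.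

Three questions are open. How long are the forming bonds at each transition state? How high is each barrier? What distinguishes the two saddle points?

On both paths, the reacting atoms at the transition state form a ring of five atoms. For the pairing of C9 with C5, the optimised structure shows that C9-C5 at the transition state of the substituted carbon at substituted carbon path, 2.61 Å, is longer than C2-C4, 2.32 Å. How far have these bonds come? For that measure, bond orders are Wiberg bond orders in the IAO basis, at B3LYP-D3(BJ)/def2-SVP. On this path, the two forming bonds have made 22% of their change in bond order on average at the transition state of the substituted carbon at substituted carbon path.

The other pairing has its own saddle point, where C9-C4 at the transition state of the substituted carbon at unsubstituted carbon path, 2.46 Å, is longer than C2-C5, 2.40 Å. Here, the two forming bonds have made 22% of their change in bond order on average at the transition state of the substituted carbon at unsubstituted carbon path. Comparing the two bonds of this path, C2-C5 and C9-C4 are about equally far along at the transition state of the substituted carbon at unsubstituted carbon path.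

The energies come next, and here the level is ωB97M-V/def2-TZVP//B3LYP-D3(BJ)/def2-SVP in the gas phase, energies are told in electronic energy and a barrier is measured from the separated molecules, save where something else is named. Placed side by side, the computed values show that the barrier in electronic energy above the separated molecules at ωB97M-V/def2-TZVP//B3LYP-D3(BJ)/def2-SVP in the gas phase on the substituted carbon at unsubstituted carbon path, 3.9 kcal/mol, and that on the substituted carbon at substituted carbon path, 3.9 kcal/mol, are about the same. As a gap, the barrier in electronic energy above the separated molecules at ωB97M-V/def2-TZVP//B3LYP-D3(BJ)/def2-SVP in the gas phase of the substituted carbon at substituted carbon path and that of the substituted carbon at unsubstituted carbon path lie 0.0 kcal/mol apart, which counts as about the same. For the verdict on the pairing, the substituted carbon at substituted carbon path and the substituted carbon at unsubstituted carbon path lie too close to name a winner.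

The overall change from the two molecules to each ring is the next quantity, and here the reaction energy in electronic energy between the separate, relaxed molecules of the two sides at ωB97M-V/def2-TZVP//B3LYP-D3(BJ)/def2-SVP in the gas phase on the substituted carbon at unsubstituted carbon path, -85.0 kcal/mol, and that on the substituted carbon at substituted carbon path, -85.7 kcal/mol, are about the same.

What distinguishes the two saddle points? One question is their place along the reaction coordinate, and the calculation finds that the transition state is early in both paths. A further question concerns the balance between the two forming bonds: the synchronicity at the transition state of the substituted carbon at substituted carbon path, 0.82, is smaller than that at the transition state of the substituted carbon at unsubstituted carbon path, 0.95.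

A second pair of barrier values completes the comparison: the barrier in electronic energy above the separated molecules at B3LYP-D3(BJ)/def2-SVP in the gas phase on the substituted carbon at unsubstituted carbon path, 2.2 kcal/mol, and that on the substituted carbon at substituted carbon path, 1.2 kcal/mol, are about the same.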